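Student: How high is the barrier for this step, and how much does the number depend on the level of theory?

Tutor: Start with the drawing: `Clc1cccc([N:7]=[N+:8]=[N-:3])c1.CS(=O)(=O)/[CH:5]=[CH:1]/C>>CS(=O)(=O)[C@H:5]1[N:3]=[N:8][N:7](c2cccc(Cl)c2)[C@@H:1]1C`. Look at who sits where. In the azide, N7 carries the aryl ring, a phenyl ring with one chlorine on it, N8 is the middle nitrogen, and N3 is the terminal nitrogen, with nothing else attached. In the alkene, C5 carries the methylsulfonyl group and C1 carries the methyl group, and each of these two carbons also bears one hydrogen. Now read across the arrow. N7-C1 forms, N3-C5 forms, and C1-C5 and N7-N8 each drop to a single bond. So the nitrogen with the aryl ring ends up on the carbon with the methyl group, and the terminal nitrogen ends up on the carbon with the sulfonyl group. The product holds a five-membered ring made of C1, C5, N3, N8 and N7.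

The step drawn here, read from left to right, is a 1,3-dipolar cycloaddition of an azide to an alkene.

The structures come from B3LYP-D3(BJ)/def2-SVP: the saddle point and the minima on both sides were optimised there, and every other level below is a single point on those same structures. That leaves three questions open. How high is the barrier? What does the reaction energy come to? And how far do those two numbers differ from level to level?

Unless the sentence names something else, read every energy as electronic energy at B3LYP-D3(BJ)/def2-SVP in the gas phase and every barrier as measured from the separated molecules.

For the climb to the saddle point, the calculation gives a barrier that comes to 11.2 kcal/mol in electronic energy above the separated molecules at B3LYP-D3(BJ)/def2-SVP in the gas phase. For the whole step from left to right, it finds a reaction energy that comes to -31.2 kcal/mol in electronic energy between the separate, relaxed molecules of the two sides at B3LYP-D3(BJ)/def2-SVP in the gas phase. Those are the two numbers to hold the others against.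

Take the functionals one after another, and begin with the basis set unchanged. The first new level brings a barrier that comes to 11.5 kcal/mol in electronic energy above the separated molecules at PBE0-D3(BJ)/def2-SVP//B3LYP-D3(BJ)/def2-SVP in the gas phase. The whole step then shows a reaction energy that comes to -38.4 kcal/mol in electronic energy between the separate, relaxed molecules of the two sides at PBE0-D3(BJ)/def2-SVP//B3LYP-D3(BJ)/def2-SVP in the gas phase. And the shift in the barrier? Going from B3LYP-D3(BJ)/def2-SVP to PBE0-D3(BJ)/def2-SVP//B3LYP-D3(BJ)/def2-SVP, in electronic energy in the gas phase, moves the barrier, counted from the separated molecules, by 0.3 kcal/mol: the two values count as about the same.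

Another functional on that basis set brings a barrier that comes to 16.0 kcal/mol in electronic energy above the separated molecules at ωB97X-D/def2-SVP//B3LYP-D3(BJ)/def2-SVP in the gas phase. The whole step then shows a reaction energy that comes to -36.9 kcal/mol in electronic energy between the separate, relaxed molecules of the two sides at ωB97X-D/def2-SVP//B3LYP-D3(BJ)/def2-SVP in the gas phase. What is the shift here? Going from B3LYP-D3(BJ)/def2-SVP to ωB97X-D/def2-SVP//B3LYP-D3(BJ)/def2-SVP, in electronic energy in the gas phase, raises the barrier, counted from the separated molecules, by 4.8 kcal/mol.

Now keep that functional and change the basis set. The calculation has a barrier that comes to 16.8 kcal/mol in electronic energy above the separated molecules at ωB97X-D/6-311+G(d,p)//B3LYP-D3(BJ)/def2-SVP in the gas phase. For the whole step, it has a reaction energy that comes to -33.2 kcal/mol in electronic energy between the separate, relaxed molecules of the two sides at ωB97X-D/6-311+G(d,p)//B3LYP-D3(BJ)/def2-SVP in the gas phase. Again, what is the shift? Going from B3LYP-D3(BJ)/def2-SVP to ωB97X-D/6-311+G(d,p)//B3LYP-D3(BJ)/def2-SVP, in electronic energy in the gas phase, raises the barrier, counted from the separated molecules, by 5.6 kcal/mol.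

One more functional on that second basis set remains. It brings a barrier that comes to 17.1 kcal/mol in electronic energy above the separated molecules at M06-2X/6-311+G(d,p)//B3LYP-D3(BJ)/def2-SVP in the gas phase. The whole step then shows a reaction energy that comes to -32.9 kcal/mol in electronic energy between the separate, relaxed molecules of the two sides at M06-2X/6-311+G(d,p)//B3LYP-D3(BJ)/def2-SVP in the gas phase. And the shift for this last one? Going from B3LYP-D3(BJ)/def2-SVP to M06-2X/6-311+G(d,p)//B3LYP-D3(BJ)/def2-SVP, in electronic energy in the gas phase, raises the barrier, counted from the separated molecules, by 5.9 kcal/mol.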